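The forecaster saw the drawn structures and the bonds that change, and it saw no number of the calculation. The step in question is `CC(C)[S@:5](=[O:8])[S:9][CH2:6]c1ccccc1>>CC(C)[S:5][OH:8].c1ccc([CH:6]=[S:9])cc1`. In the reactant S5 carries the double-bonded oxygen O8, an isopropyl group and S9; S9 is joined to C6, and C6 carries a phenyl ring and H6. Across the arrow the H6-C6 bond breaks, the H6-O8 bond forms and the S9-S5 bond breaks, while C6-S9 rises to a double bond and S5-O8 drops to a single bond. The right side holds two molecules, one with a carbon-sulfur double bond and one with a hydroxyl group on sulfur. As drawn, from left to right, this step is a syn elimination of a thiosulfinate over five centres, giving a thiocarbonyl compound and a sulfenic acid.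

The forecaster reasoned that the phenyl ring on C6 would conjugate with the developing double bond and lower the barrier. It thought the sulfur-sulfur bond weak enough to be cleaved easily. The new carbon-sulfur double bond should be a weak one, so the forecaster judged the step somewhat uphill. The forecaster judged the barrier by balancing the benzylic assistance against the poor thiocarbonyl product. At the transition state H6-C6 should be stretched and S9-S5 should be lengthened. The forecaster reasoned that bond breaking and bond forming would progress together and the step would be only mildly uphill; it concluded that the transition state would be central.

The calculation takes up these questions one at a time, and geometry stands at the head of them. Its saddle point has a ring of five atoms, C6, H6, O8, S5 and S9, with a single imaginary frequency of 1323i cm-1. The path runs in one stage. The lengths of the three bonds that form or break are the place to begin. The carbon-hydrogen bond at C6 has H6-C6 at 1.10 Å at the reactant end of the path. The saddle point has H6-C6 at 1.36 Å at the transition state, and the forecast of 1.40 Å for H6-C6 turned out 0.04 Å too long, which counts as a hit. On the oxygen side stands H6-O8 at 1.24 Å, against H6-O8 at 0.98 Å at the product end of the path. The sulfur-sulfur bond has S9-S5 at 2.22 Å at the reactant end of the path. The optimised saddle point has S9-S5 at 2.54 Å at the transition state, and the forecast of 2.55 Å for S9-S5 turned out 0.01 Å too long, which counts as a hit.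

The imaginary mode tells which of these motions belong to the crossing itself. In that mode, of the stretching of the three forming and breaking bonds in the imaginary mode, H6-C6 makes up 51%, and of the stretching of the three forming and breaking bonds in the imaginary mode, H6-O8 makes up 49%. For the sulfur-sulfur bond, of the stretching of the three forming and breaking bonds in the imaginary mode, S9-S5 makes up 0%.

Lengths alone leave open how far each bond has travelled. By bond order is meant the Wiberg bond order in the IAO basis, by charge the IAO charge, at B3LYP-D3(BJ)/def2-SVP. The saddle point carries an H6-C6 bond order of 0.44 at the transition state and an H6-O8 bond order of 0.44. The bond order of H6-C6 at the transition state, 0.44, and that of S9-S5, 0.45, are about the same. The ring's other two bonds carry a C6-S9 bond order of 1.31 at the transition state and an S5-O8 bond order of 1.10. For the hydrogen in transit, at the transition state, H6-C6 and H6-O8 are about equally far along, and along the path H6-C6 and H6-O8 change together. In terms of progress, H6-C6 stands at 55% of its change in bond order at the transition state, and H6-O8 stands at 53% of its change in bond order. On the sulfur side, S9-S5 stands at 46% of its change in bond order. The three forming and breaking bonds have made 52% of their change in bond order on average, with a synchronicity of 0.95 at the transition state. The blind forecast that the transition state would be central holds: the transition state is central.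

The charges on the reacting atoms can be set beside those of the reactant. The transferring hydrogen shows a charge of 0.16 e on H6 at the reactant end of the path and a charge of 0.25 e on H6 at the transition state. The sulfinyl oxygen shows a charge of -0.81 e on O8 at the reactant end of the path and a charge of -0.65 e on O8 at the transition state. The sulfur that carries this oxygen shows a charge of 0.92 e on S5 at the reactant end of the path and a charge of 0.68 e on S5 at the transition state.

What remains is the energy of the step. Unless something else is named, an energy here is an enthalpy at ωB97X-D/def2-TZVP on geometries from B3LYP-D3(BJ)/def2-SVP in the gas phase and a barrier is counted from the reactant at its lowest located minimum. Across the step as drawn stands a reaction energy of 18.7 kcal/mol in enthalpy between the separate, relaxed molecules of the two sides at ωB97X-D/def2-TZVP//B3LYP-D3(BJ)/def2-SVP in the gas phase. The surroundings of the molecules come next. Going from the gas phase to a conductor-like polarizable continuum model of acetonitrile at B3LYP-D3(BJ)/def2-SVP, in electronic energy, moves the barrier, counted from the reactant at its lowest located minimum, by 0.4 kcal/mol: the two values count as about the same. Likewise, going from the gas phase to a conductor-like polarizable continuum model of toluene at B3LYP-D3(BJ)/def2-SVP, in electronic energy, moves the barrier, counted from the reactant at its lowest located minimum, by 0.2 kcal/mol: the two values count as about the same. The height of the barrier itself can then be followed across the levels of the calculation. The barrier in enthalpy above the reactant at its lowest located minimum in the gas phase, always with the saddle point and the minima on both sides as optimised at B3LYP-D3(BJ)/def2-SVP, comes to 12.0 kcal/mol at B3LYP-D3(BJ)/def2-SVP, 18.9 kcal/mol at B3LYP-D3(BJ)/def2-TZVP, 17.2 kcal/mol at M06-2X/6-31G(d), 15.3 kcal/mol at ωB97X-D/def2-SVP and 22.5 kcal/mol at ωB97X-D/def2-TZVP. The blind forecast of 31.0 kcal/mol for the barrier in enthalpy above the reactant at its lowest located minimum at ωB97X-D/def2-TZVP//B3LYP-D3(BJ)/def2-SVP in the gas phase turned out 8.5 kcal/mol too high.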